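What could the forecaster see? It saw the structures, the bonds that change, the level and the medium. It saw no number from the calculation. I start from the same place.

Here is the step: `CC(C)(C)[C:2]1=[C:8](C)[N:5](C)[C:3](=[O:1])[C:6]1=O>>CC(C)(C)[C:2](/[C:8](C)=[N:5]/C)=[C:6]=O.[C-:3]#[O+:1]`. The step drawn here, read from left to right, is a loss of carbon monoxide from a pyrrole-2,3-dione to an imidoylketene.

I read the drawing. The ring has five atoms: N5, C3, C6, C2 and C8. C3 carries O1 as its carbonyl oxygen. C6 carries the second carbonyl oxygen. A tert-butyl group sits on C2, a methyl group on C8, and another methyl group on N5. Two bonds break: N5-C3 and C3-C6. So C3 leaves the ring with O1 and becomes carbon monoxide, as C3-O1 rises to a triple bond. An open chain stays behind. N5-C8 rises to a double bond. C2-C8 drops to a single bond. C6-C2 rises to a double bond. That gives the imine end and the ketene end of `C/N=C(\C)C(=C=O)C(C)(C)C`.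

Now the forecast. The forecaster reasoned that N5-C3 would act as an amide-type bond. It expected lone-pair donation from nitrogen to keep that bond short and stiff. It expected C3-C6 to be the weaker link, a single bond between two carbonyl carbons. It expected C3-C6 to stretch further at the saddle point and N5 to keep a partial hold on C3. The forecaster expected the stable triple bond of the departing fragment and the conjugated chain to put the saddle point near the middle of the path. The forecaster reasoned that breaking an amide bond and a carbon-carbon single bond in concert should set the cost of the barrier.

I go to the geometry. The calculation's reactant has an N5-C3 distance of 1.38 Å at the reactant end of the path and a C3-C6 distance of 1.56 Å. I move to the saddle point and take the nitrogen side. The optimised structure has an N5-C3 distance of 2.06 Å at the transition state. The forecast of 1.72 Å for N5-C3 came out 0.34 Å too short. I take the carbon side of the same structure, with a C3-C6 distance of 2.29 Å. The forecast of 2.05 Å for C3-C6 came out 0.24 Å too short.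

Now the energy. Energies are given in electronic energy at ωB97M-V/def2-TZVP//B3LYP-D3(BJ)/def2-SVP in the gas phase, unless something else is named, and a barrier is counted from the minimum at the reactant end of the path. I take the two ends of the path. Between them the calculation places a 31.4 kcal/mol reaction energy in electronic energy between the minima at the two ends of the path at ωB97M-V/def2-TZVP//B3LYP-D3(BJ)/def2-SVP in the gas phase. The climb to the saddle point comes out as a 50.4 kcal/mol barrier in electronic energy above the minimum at the reactant end of the path at ωB97M-V/def2-TZVP//B3LYP-D3(BJ)/def2-SVP in the gas phase. The blind forecast of 32.0 kcal/mol for the barrier in electronic energy above the minimum at the reactant end of the path at ωB97M-V/def2-TZVP//B3LYP-D3(BJ)/def2-SVP in the gas phase came out 18.4 kcal/mol too low.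

What does the saddle point look like? The charges are IAO charges and the bond orders are of Wiberg's kind, in the IAO basis, at B3LYP-D3(BJ)/def2-SVP. I begin with the two breaking bonds. The bond order of N5-C3 at the transition state, 0.34, is larger than that of C3-C6, 0.23. I move to the chain, which has an N5-C8 bond order of 1.66 at the transition state, a C6-C2 bond order of 1.50 and a C2-C8 bond order of 1.15. The departing unit has a C3-O1 bond order of 2.30.

I check the charges on the two carbons. C3 carries 0.38 e on C3 at the reactant end of the path, then 0.16 e on C3 at the transition state. Its ring neighbour C6 carries 0.29 e on C6 at the reactant end of the path, then 0.43 e on C6 at the transition state.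

How far have the breaking bonds come? N5-C3 has covered 72% of the way to its product bond order, and C3-C6 has covered 74% of the way to its product bond order. On average the two breaking bonds stand at 73% of their change in bond order. As for the place of the saddle point on the path, the blind forecast that the transition state would be central does not hold: the saddle point is late.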